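`O=[N+]([O-])c1ccc([C:1]#[N+:2][O-:5])cc1.Cl[CH:9]=[CH2:7]`

Start with the ring of five atoms in which the bonds change, and keep it in front of you all through this case: C1, N2 and O5 come from one molecule, C7 and C9 from the other. Here is the reaction as drawn, with those labels on the atoms: `O=[N+]([O-])c1ccc([C:1]#[N+:2][O-:5])cc1.Cl[CH:9]=[CH2:7]>>O=[N+]([O-])c1ccc([C:1]2=[N:2][O:5][CH2:7][C@@H:9]2Cl)cc1`. The step drawn here, read from left to right, is a 1,3-dipolar cycloaddition of a nitrile oxide to an alkene.

Read the left side with me. In `O=[N+]([O-])c1ccc([C:1]#[N+:2][O-:5])cc1` you have a chain of three atoms, C1, N2 and O5, with C1 triply bonded to N2. C1 also carries a benzene ring, and that ring holds a nitro group para to C1. The other molecule, `Cl[CH:9]=[CH2:7]`, has two carbons joined by a double bond, with the chlorine on C9 and a methylene end at C7. One note on terms: by bond order is meant the Wiberg bond order in the IAO basis, by charge the IAO charge.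

Now read the right side, `O=[N+]([O-])c1ccc([C:1]2=[N:2][O:5][CH2:7][C@@H:9]2Cl)cc1`. C1 is bonded to C9 and O5 to C7, so two bonds form, C1-C9 and O5-C7, and a ring of five atoms closes. In the same step C9-C7 drops to a single bond. C1-N2 is drawn triple on the left and double on the right. The chlorine stays on C9, and the benzene ring stays on C1.

You now have three things to find out: where on the path the transition state lies, how high it stands, and how far the two forming bonds have come there. We take them one at a time, walking from the reactant end. For the energies, the convention is this: unless the sentence names something else, read every energy as electronic energy at B3LYP-D3(BJ)/def2-SVP in the gas phase and every barrier as measured from the complex of the two partners.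

Put your eye on C1 and C9, and on O5 and C7: 26% into the stretch of the path in which the bonds change, the electronic energy at B3LYP-D3(BJ)/def2-SVP in the gas phase stands at 16.0 kcal/mol above the complex of the two partners; C1-C9 is 2.32 Å long (bond order 0.20), O5-C7 is 2.35 Å long (0.16).

Where does the transition state lie? The transition state is reached at 35% of the stretch of the path in which the bonds change.

How high does it stand? The calculation finds a barrier of 17.0 kcal/mol in electronic energy above the complex of the two partners at B3LYP-D3(BJ)/def2-SVP in the gas phase. Beside it stands a barrier of 19.4 kcal/mol in electronic energy above the complex of the two partners at ωB97M-V/def2-TZVP//B3LYP-D3(BJ)/def2-SVP in the gas phase.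

How far have the two forming bonds come at that saddle point? The two forming bonds have made 29% of their change in bond order at the transition state, on average: by that measure (under 40% early, over 60% late) it is early; where it lies on the way, in per cent of the stretch, is another measure. The path runs in one stage.

Now return to C1-C9 and O5-C7: 74% into the stretch of the path in which the bonds change, the electronic energy at B3LYP-D3(BJ)/def2-SVP in the gas phase stands at 4.6 kcal/mol below the complex of the two partners; C1-C9 is 1.76 Å long (bond order 0.83), O5-C7 is 1.90 Å long (0.68).

Then, the path goes on beyond the point at 74% of that stretch: the energy there is still 32.4 kcal/mol above the minimum at the product end of the path. Over the whole step the calculation has a reaction energy of -37.0 kcal/mol in electronic energy between the minima at the two ends of the path at B3LYP-D3(BJ)/def2-SVP in the gas phase. B3LYP-D3(BJ)/def2-SVP puts this step's reaction energy too high: on the same geometries ωB97M-V/def2-TZVP gives -45.3 kcal/mol.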